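Which of all these numbers is "the barrier" of this step?

Start from the drawing: `COC(=O)O[C:3](=[CH2:8])[CH2:7][CH2:9][C:6](OC(=O)OC)=[CH2:5]>>COC(=O)O[C:3]([CH2:8][CH2:5][C:6](OC(=O)OC)=[CH2:9])=[CH2:7]`. C3 and C6 each carry a methyl carbonate group, bound through its oxygen. C3 is double-bonded to the methylene carbon C8, and C6 is double-bonded to the methylene carbon C5. Between C3 and C6 runs a chain of two methylene carbons, C7 and C9, bonded to each other. From left to right, C8-C5 forms and C7-C9 breaks. C3-C7 rises to a double bond, and so does C9-C6. C8-C3 drops to a single bond, and so does C6-C5. At the saddle point, the reacting atoms form a ring of six atoms, in a chair.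

As drawn, from left to right, this step is a Cope rearrangement. The molecules on the two sides of this step are the same, though atoms have changed places: the step is degenerate.

So what is open? How high does the saddle point stand above the reactant? Does that height move with the kind of energy, with the level of theory, with the medium? All the numbers below belong to one saddle point and its minima.

Unless something else is named, barriers are counted from the reactant at its lowest located minimum and given in electronic energy, in the gas phase, at ωB97M-V/def2-TZVP//B3LYP-D3(BJ)/def2-SVP. On that footing, the calculation gives a 40.9 kcal/mol barrier in electronic energy above the reactant at its lowest located minimum at ωB97M-V/def2-TZVP//B3LYP-D3(BJ)/def2-SVP in the gas phase.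

Now walk through the kinds of energy. The next one brings a 39.0 kcal/mol barrier in electronic energy with zero-point energy above the reactant at its lowest located minimum at ωB97M-V/def2-TZVP//B3LYP-D3(BJ)/def2-SVP in the gas phase. Then comes a 39.0 kcal/mol barrier in enthalpy above the reactant at its lowest located minimum at ωB97M-V/def2-TZVP//B3LYP-D3(BJ)/def2-SVP in the gas phase. After that stands a 37.7 kcal/mol barrier in free energy (harmonic, 1 atm) above the reactant at its lowest located minimum at ωB97M-V/def2-TZVP//B3LYP-D3(BJ)/def2-SVP in the gas phase. The other standard state gives a 37.7 kcal/mol barrier in free energy (harmonic, 1 M) above the reactant at its lowest located minimum at ωB97M-V/def2-TZVP//B3LYP-D3(BJ)/def2-SVP in the gas phase.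

The treatment of low modes after Grimme places each vibration's entropy between that of a harmonic oscillator and that of a free rotor, closer to the rotor the softer the vibration, and it leaves zero-point energy and enthalpy harmonic. With it, the calculation arrives at a 38.3 kcal/mol barrier in free energy (low modes after Grimme, 1 atm) above the reactant at its lowest located minimum at ωB97M-V/def2-TZVP//B3LYP-D3(BJ)/def2-SVP in the gas phase. The other standard state gives a 38.3 kcal/mol barrier in free energy (low modes after Grimme, 1 M) above the reactant at its lowest located minimum at ωB97M-V/def2-TZVP//B3LYP-D3(BJ)/def2-SVP in the gas phase.

Turn next to the level of theory: keeping the structures of the saddle point and of the minima on both sides as B3LYP-D3(BJ)/def2-SVP gave them, the barrier in electronic energy above the reactant at its lowest located minimum in the gas phase is 36.6 kcal/mol at B3LYP-D3(BJ)/def2-SVP, 35.4 kcal/mol at B3LYP-D3(BJ)/def2-TZVP, 39.1 kcal/mol at M06-2X/def2-TZVP, 41.3 kcal/mol at ωB97X-D/def2-SVP and 40.9 kcal/mol at ωB97M-V/def2-TZVP. Set against the level of the geometries, going from B3LYP-D3(BJ)/def2-SVP to B3LYP-D3(BJ)/def2-TZVP//B3LYP-D3(BJ)/def2-SVP, in electronic energy in the gas phase, lowers the barrier, counted from the reactant at its lowest located minimum, by 1.2 kcal/mol. On that same comparison, going from B3LYP-D3(BJ)/def2-SVP to M06-2X/def2-TZVP//B3LYP-D3(BJ)/def2-SVP, in electronic energy in the gas phase, raises the barrier, counted from the reactant at its lowest located minimum, by 2.5 kcal/mol. The third comparison is this one: going from B3LYP-D3(BJ)/def2-SVP to ωB97X-D/def2-SVP//B3LYP-D3(BJ)/def2-SVP, in electronic energy in the gas phase, raises the barrier, counted from the reactant at its lowest located minimum, by 4.7 kcal/mol.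

Last comes the medium, and going from the gas phase to a conductor-like polarizable continuum model of acetonitrile at B3LYP-D3(BJ)/def2-SVP, in electronic energy, lowers the barrier, counted from the reactant at its lowest located minimum, by 1.3 kcal/mol. The second model of that solvent gives its own answer: going from the gas phase to the SMD (solvation model based on density) continuum model of acetonitrile at B3LYP-D3(BJ)/def2-SVP, in electronic energy, moves the barrier, counted from the reactant at its lowest located minimum, by 1.0 kcal/mol: the two values count as about the same. Then the other solvent: going from the gas phase to a conductor-like polarizable continuum model of toluene at B3LYP-D3(BJ)/def2-SVP, in electronic energy, moves the barrier, counted from the reactant at its lowest located minimum, by 0.8 kcal/mol: the two values count as about the same. Its second model completes the set: going from the gas phase to the SMD (solvation model based on density) continuum model of toluene at B3LYP-D3(BJ)/def2-SVP, in electronic energy, moves the barrier, counted from the reactant at its lowest located minimum, by 0.6 kcal/mol: the two values count as about the same.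

And where does the step lead? The step has a reaction energy that comes to 1.0 kcal/mol in electronic energy between the minima at the two ends of the path at ωB97M-V/def2-TZVP//B3LYP-D3(BJ)/def2-SVP in the gas phase. It also has a reaction energy that comes to 0.2 kcal/mol in electronic energy between the minima at the two ends of the path at B3LYP-D3(BJ)/def2-SVP in the gas phase.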